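The question: how high is the barrier on each of the two ways in which `C=[N+]=[N-]` can add across the ring double bond of `CC1=CC(=O)OC1=O`, and how do the two transition states compare?

Begin with the structures. In `C[C:7]1=[CH:1]C(=O)OC1=O` the double bond joins C7 and C1 inside a ring of five atoms, completed by two carbonyl carbons and the oxygen between them. C7 bears the methyl group and is bonded to one carbonyl carbon. C1 bears a hydrogen and is bonded to the other carbonyl carbon. The methyl group on C7 is the one difference between the two ends as drawn. In `[CH2:8]=[N+:4]=[N-:9]` the reacting atoms form a chain: the methylene carbon C8, the central nitrogen N4 with its formal positive charge, and the terminal nitrogen N9 with its formal negative charge. C8 and N9 are different atoms, so the chain can join C7 and C1 in two orientations, and the reaction forks.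

On path 1, C8-C7 forms and N9-C1 forms: `[CH2:8]=[N+:4]=[N-:9].C[C:7]1=[CH:1]C(=O)OC1=O>>C[C@:7]12C(=O)OC(=O)[C@H:1]1[N:9]=[N:4][CH2:8]2`. On path 2, C8-C1 forms and N9-C7 forms: `[CH2:8]=[N+:4]=[N-:9].C[C:7]1=[CH:1]C(=O)OC1=O>>C[C@@:7]12C(=O)OC(=O)[C@@H:1]1[CH2:8][N:4]=[N:9]2`. Two bonds form on each path. The bond between C7 and C1 drops to a single bond, and C8-N4 drops to a single bond as well. At the transition state of either path the reacting atoms form a ring of five atoms. In both products C7 has no hydrogen and C1 keeps its hydrogen. The paths differ in which of these two carbons ends up bonded to the methylene carbon and which to nitrogen.

The forecaster reasoned that the main interaction would run from a filled orbital of the chain, concentrated on C8, into the empty orbital of the alkene. The forecaster argued that the methyl group would push electron density into the double bond and, probably mistakenly, that it would shrink the empty orbital on C7; a donor usually leaves that orbital larger on the carbon that bears the group. From its doubtful premise the forecaster expected that this orbital would be larger on C1, and that C8 should prefer to bond there. On the same premise the forecaster reasoned that path 1 would be electronically backwards, with C8 arriving at the substituted carbon. It thought that placing the methylene group on C7 would bring a second penalty, while the slim nitrogen end on C7 in path 2 would avoid it. The forecaster expected that path 2 would have the lower barrier.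

The level is ωB97M-V/def2-TZVP//B3LYP-D3(BJ)/def2-SVP in the gas phase and the energies are given in electronic energy, unless something else is named; a barrier is counted from the separated molecules. The blind forecast that path 2 would have the lower barrier does not hold: the barrier in electronic energy above the separated molecules at ωB97M-V/def2-TZVP//B3LYP-D3(BJ)/def2-SVP in the gas phase on path 1, 11.2 kcal/mol, and that on path 2, 10.4 kcal/mol, are about the same.

Now the transition states themselves, where by bond order is meant the Wiberg bond order in the IAO basis, by charge the IAO charge, at B3LYP-D3(BJ)/def2-SVP. C8-C7 stands at 42% of its change in bond order at the transition state of path 1, and N9-C1 stands at 28% of its change in bond order. Turning to the other orientation, C8-C1 stands at 40% of its change in bond order at the transition state of path 2, and N9-C7 stands at 26% of its change in bond order. The transition state is early in both paths.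

Set side by side, the barrier in electronic energy above the separated molecules at ωB97M-V/def2-TZVP//B3LYP-D3(BJ)/def2-SVP in the gas phase of path 2 and that of path 1 lie 0.8 kcal/mol apart, which counts as about the same. Path 2 and path 1 lie too close to name a winner.

The charges on the reacting atoms come next. For C8, the atom that the two paths share as the methylene end, the charge on C8 at the transition state of path 1, -0.26 e, and that at the transition state of path 2, -0.25 e, are about the same. Path 1 carries a charge of -0.26 e on C1 at the transition state of path 1, a charge of -0.03 e on C7 and a charge of -0.04 e on N9. Path 2 carries a charge of -0.20 e on C1 at the transition state of path 2, a charge of -0.07 e on C7 and a charge of -0.06 e on N9.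

For the two products, the reaction energy in electronic energy between the separate, relaxed molecules of the two sides at ωB97M-V/def2-TZVP//B3LYP-D3(BJ)/def2-SVP in the gas phase on path 1, -31.3 kcal/mol, is higher than that on path 2, -33.9 kcal/mol.

Finally, the barrier in electronic energy above the separated molecules at B3LYP-D3(BJ)/def2-SVP in the gas phase on path 1, 7.8 kcal/mol, is higher than that on path 2, 6.7 kcal/mol.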